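`CC(C)/[CH:9]=[S+:6]/[O-:5].FC(F)(F)[CH:2]=[CH2:7]>>CC(C)[C@@H:9]1[S:6][O:5][CH2:7][C@H:2]1C(F)(F)F`

`CC(C)/[CH:9]=[S+:6]/[O-:5].O=C[CH:2]=[CH2:7]>>CC(C)[C@H:9]1[S:6][O:5][CH2:7][C@@H:2]1C=O`

The pair shown is made of two reactions of a single class: from left to right as drawn, a 1,3-dipolar cycloaddition of a sulfine (a thiocarbonyl oxide) to an alkene each time.

The trifluoromethyl member and the formyl member have one and the same sulfine on their left-hand side, with an isopropyl group on C9, a double bond between C9 and S6, a formal positive charge on S6 and a formal negative charge on O5. Beside it in each reaction stands an alkene with a double bond between C2 and C7, in which C7 is a terminal methylene carbon and C2 bears one substituent. The right-hand side of each reaction is a single uncharged molecule, a five-membered ring running through C9, S6, O5, C7 and C2. It has two bonds that the left-hand side lacks, the new bonds C9-C2 and O5-C7, and these close the ring. C9-S6 and C2-C7 each drop to a single bond, and the formal charges on S6 and O5 are gone. One group is changed from one member to the other: a trifluoromethyl group in the trifluoromethyl member, a formyl group in the formyl member. On both sides of each reaction this group sits directly on C2, an atom whose bonds change: on the left-hand side on an alkene carbon, on the right-hand side on the ring carbon bonded to C9 and C7.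

A reaction energy is, for both members, the difference between the separate, relaxed molecules of the two sides, left-hand side subtracted from right-hand side; a difference of 1.0 kcal/mol or less is too close to call; above that, the lower reaction energy is the more negative or less positive one; the level B3LYP-D3(BJ)/def2-SVP and the gas phase are common to the four reaction energies; the four numbers rest on the structures optimised at B3LYP-D3(BJ)/def2-SVP, on which the harmonic frequencies are computed at the same level; in the free energies the temperature is 298.15 K and each molecule is an ideal gas at 1 atm; where two molecules become one, the free motion of two is traded for vibration in one, and the entropy so lost puts the reaction energy in free energy above the electronic one.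

In electronic energy, -47.5 kcal/mol is computed as the reaction energy of the trifluoromethyl member, -40.5 kcal/mol as that of the formyl member, so that the trifluoromethyl member lies 7.0 kcal/mol lower.

The trifluoromethyl member has a reaction energy of -28.8 kcal/mol in free energy, the formyl member one of -22.5 kcal/mol: a difference of 6.3 kcal/mol, and the trifluoromethyl member lies lower.

Run the formyl member's reaction forwards and the trifluoromethyl member's backwards, on paper: the energy of that exchange is the formyl member's reaction energy less the trifluoromethyl member's.

As the kind of energy changes, the trifluoromethyl member's reaction energy shifts by +18.7 kcal/mol, the formyl member's by +18.0 kcal/mol; the difference between the two changes by 0.7 kcal/mol, from +7.0 kcal/mol to +6.3 kcal/mol.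

For this class the count runs over 480 pairs, which draw on 376 reactions: a reaction energy shifts by 18.6 kcal/mol in the median, a difference by 0.5 kcal/mol (sizes only); eight in ten differences change by 1.0 kcal/mol at most; of 374 pairs with a lower member in electronic energy, that member is still the lower in free energy in 337, the other one in none, and the call is too close in 37; that count includes this pair.

On a further pair from this class, carry the difference in electronic energy over unchanged; eight times out of ten the difference in free energy lies within 1.0 kcal/mol of that; in 337 of the 374 ranked pairs the lower member stays the same; for a single reaction energy the median shift is 18.6 kcal/mol, two times the difference's 0.5 kcal/mol or more; the counts compare one setting with the other and give no verdict on the harmonic treatment.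

Carried over unchanged, this pair's difference would be off by 0.7 kcal/mol, within the 1.0 kcal/mol allowed; the trifluoromethyl member stays the lower member, in electronic energy and in free energy.

How often such an estimate holds was counted on some computed cases of the class; for further cases it may hold less often.

The def2-SVP basis is too small for the bonds of oxidised sulfur. On the same geometries the more reliable ωB97M-V/def2-TZVP gives electronic reaction energies of -37.8 kcal/mol for the trifluoromethyl member and -32.5 kcal/mol for the formyl member.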